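Notes to self on one cycloaddition, `c1csc(/[CH:3]=[CH:7]/[CH:6]=[CH2:5])c1.O=C[CH:2]=[CH2:1]>>O=C[C@H:2]1[CH2:5][CH:6]=[CH:7][C@@H:3](c2cccs2)[CH2:1]1`. Start with what sits where. The diene `[CH2:5]=[CH:6]/[CH:7]=[CH:3]/c1cccs1` runs C5, C6, C7, C3; C3 carries the thienyl ring and C5 is a bare methylene end. The partner `[CH2:1]=[CH:2]C=O` has its aldehyde group on C2, and C1 is again a bare methylene end. C5-C2 forms and C3-C1 forms. C6-C7 rises to a double bond. C5-C6 drops to a single bond, C7-C3 drops to a single bond, C2-C1 drops to a single bond. The reacting atoms make a ring of six at the transition state, endo, with the aldehyde's carbonyl group s-cis to the reacting C2-C1 double bond.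

What would one guess without a computer? The forecaster reasoned that the aldehyde group makes the alkene a good partner for a diene whose filled orbital the thienyl group pushes up. It reasoned that this donation and the endo arrangement should put the barrier toward the lower part of the range usual for donor-substituted dienes with this partner. For the reaction energy the forecaster thought of two pi bonds traded for two sigma bonds in a cyclohexene. It expected the lost conjugation between thienyl ring and diene to make the energy release somewhat smaller than for a plain butadiene.

Convention before any number: barriers are counted from the separated molecules; unless something else is named they are given in electronic energy, in the gas phase, at ωB97M-V/def2-TZVP//B3LYP-D3(BJ)/def2-SVP. For this saddle point the calculation gives a barrier in electronic energy above the separated molecules at ωB97M-V/def2-TZVP//B3LYP-D3(BJ)/def2-SVP in the gas phase that comes to 17.4 kcal/mol. The blind forecast of 17.5 kcal/mol for the barrier in electronic energy above the separated molecules at ωB97M-V/def2-TZVP//B3LYP-D3(BJ)/def2-SVP in the gas phase came out 0.1 kcal/mol too high, which counts as a hit. On the energy of the whole step, the blind forecast of -34.0 kcal/mol for the reaction energy in electronic energy between the separate, relaxed molecules of the two sides at ωB97M-V/def2-TZVP//B3LYP-D3(BJ)/def2-SVP in the gas phase came out 7.2 kcal/mol too high.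

Now the same saddle point in other kinds of energy. Adding zero-point energy leads to a barrier in electronic energy with zero-point energy above the separated molecules at ωB97M-V/def2-TZVP//B3LYP-D3(BJ)/def2-SVP in the gas phase that comes to 19.6 kcal/mol. Next on the ladder stands a barrier in enthalpy above the separated molecules at ωB97M-V/def2-TZVP//B3LYP-D3(BJ)/def2-SVP in the gas phase that comes to 18.6 kcal/mol. The harmonic treatment then yields a barrier in free energy (harmonic, 1 atm) above the separated molecules at ωB97M-V/def2-TZVP//B3LYP-D3(BJ)/def2-SVP in the gas phase that comes to 32.9 kcal/mol. Reminder on the Grimme treatment: each vibration's entropy is placed between that of a harmonic oscillator and that of a free rotor, the softer the vibration the closer to the rotor, while zero-point energy and enthalpy stay harmonic. With it I get a barrier in free energy (low modes after Grimme, 1 atm) above the separated molecules at ωB97M-V/def2-TZVP//B3LYP-D3(BJ)/def2-SVP in the gas phase that comes to 33.5 kcal/mol. Changing the standard state as well leaves a barrier in free energy (low modes after Grimme, 1 M) above the separated molecules at ωB97M-V/def2-TZVP//B3LYP-D3(BJ)/def2-SVP in the gas phase that comes to 31.6 kcal/mol.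

Then the level of theory, geometries untouched: on the geometries optimised at B3LYP-D3(BJ)/def2-SVP, the saddle point's and those of the minima on both sides, the barrier in electronic energy above the separated molecules in the gas phase comes to 11.7 kcal/mol at B3LYP-D3(BJ)/def2-SVP, 15.1 kcal/mol at ωB97X-D/def2-SVP, 19.1 kcal/mol at ωB97X-D/def2-TZVP and 17.4 kcal/mol at ωB97M-V/def2-TZVP. Against the geometry's own level, going from B3LYP-D3(BJ)/def2-SVP to ωB97X-D/def2-SVP//B3LYP-D3(BJ)/def2-SVP, in electronic energy in the gas phase, raises the barrier, counted from the separated molecules, by 3.3 kcal/mol. With the other basis, going from B3LYP-D3(BJ)/def2-SVP to ωB97X-D/def2-TZVP//B3LYP-D3(BJ)/def2-SVP, in electronic energy in the gas phase, raises the barrier, counted from the separated molecules, by 7.4 kcal/mol.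

Solvent models come at the end. For acetonitrile, going from the gas phase to the SMD (solvation model based on density) continuum model of acetonitrile at B3LYP-D3(BJ)/def2-SVP, in electronic energy, moves the barrier, counted from the separated molecules, by 0.2 kcal/mol, which counts as about the same. For toluene, going from the gas phase to the SMD (solvation model based on density) continuum model of toluene at B3LYP-D3(BJ)/def2-SVP, in electronic energy, moves the barrier, counted from the separated molecules, by 0.6 kcal/mol, which counts as about the same.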